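On seeing `Br[C:4]([CH:10]=[C:9]=[O:2])=[O:5].CO[C:6]#[CH:1]>>CO[c:6]1[o:5][c:4](Br)[cH:10][c:9](=[O:2])[cH:1]1`, the forecaster thought of the central ketene carbon C9 as the electrophilic site. The step drawn here, read from left to right, is a [4+2] cycloaddition of an alpha-oxoketene with an alkyne to a 4H-pyran-4-one. Partner A is `[O:2]=[C:9]=[CH:10][C:4](=[O:5])Br`, which bears O2, C4, O5, C9 and C10, and partner B is `[CH:1]#[C:6]OC`, which bears C1 and C6.

Read off the drawing, two bonds form, O5-C6 and C9-C1, and the new ring holds six atoms: O5, C4, C10, C9, C1 and C6. Bromine stays on C4, the methoxy group stays on C6, and O2 stays on C9 as a carbonyl oxygen. C10 and C1 each keep their hydrogen.

The forecaster reasoned that the acyl bromide would make C9 still more electron-poor. It reasoned that the methoxy group would push electron density onto C1. That end of the alkyne should be the nucleophile, and C6 should take on cationic character as it binds oxygen. The forecaster expected the C9-C1 bond to run well ahead of O5-C6. The oxygen closure should come largely after the saddle point, since the acyl oxygen would need the cation at C6 to develop first. From this the forecaster expected a C9-C1 distance typical of a polar attack by a strong donor. The O5-C6 distance should stay long at the saddle point, and that length would reflect the late closure.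

The forecaster reasoned that both partners would be very reactive and that the electronic climb would stay in check. The forecaster argued that bringing two molecules together should cost a lot of entropy, which would push the free energy barrier up again. The forecaster concluded that the transition state should be early. It reasoned that C9-C1 alone should be substantially formed at that point and that the ketene unit should still be largely intact.

Now for the calculation, beginning with the height of the hill. Unless something else is named, an energy here is a free energy (harmonic, 1 M) at ωB97M-V/def2-TZVP on geometries from B3LYP-D3(BJ)/def2-SVP in the gas phase, and a barrier is counted from the separated molecules. The calculation gives an 18.2 kcal/mol barrier in free energy (harmonic, 1 M) above the separated molecules at ωB97M-V/def2-TZVP//B3LYP-D3(BJ)/def2-SVP in the gas phase. The blind forecast of 21.0 kcal/mol for the barrier in free energy (harmonic, 1 M) above the separated molecules at ωB97M-V/def2-TZVP//B3LYP-D3(BJ)/def2-SVP in the gas phase was 2.8 kcal/mol too high. The whole trip to the ring comes out as a -42.6 kcal/mol reaction energy in free energy (harmonic, 1 M) between the separate, relaxed molecules of the two sides at ωB97M-V/def2-TZVP//B3LYP-D3(BJ)/def2-SVP in the gas phase.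

Next comes the geometry of the saddle point, one bond at a time. The optimised structure has C9-C1 measuring 2.14 Å at the transition state. The forecast of 2.15 Å for C9-C1 was 0.01 Å too long, which counts as a hit. The finished ring has C9-C1 measuring 1.46 Å at the product end of the path. The oxygen end of the new ring needs the same reading, and the saddle point has O5-C6 measuring 2.75 Å at the transition state. The forecast of 2.60 Å for O5-C6 was 0.15 Å too short, which counts as a hit. Once the ring is shut, the path ends with O5-C6 measuring 1.36 Å at the product end of the path.

How much bending does each partner have to put up with on the way to that geometry? The electronic distortion energy of partner B at B3LYP-D3(BJ)/def2-SVP in the gas phase, 4.6 kcal/mol, is smaller than that of partner A, 15.8 kcal/mol. The contact between the two bent molecules comes to an electronic interaction energy of -19.0 kcal/mol between the two distorted partners at the transition state at B3LYP-D3(BJ)/def2-SVP in the gas phase.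

Distances tell a chemist only part of the story, so the electrons come next. By bond order is meant the Wiberg bond order in the IAO basis, by charge the IAO charge, at B3LYP-D3(BJ)/def2-SVP. Looking at each molecule as a whole, partner B has given up 0.24 e of charge at the transition state, and partner A has taken up 0.24 e of charge at the transition state.

Reading the two new bonds at that same point, the bond order of O5-C6 at the transition state, 0.01, is smaller than that of C9-C1, 0.29. C9-C1 has made 26% of its change in bond order at the transition state, and O5-C6 has made 1% of its change in bond order. On average the two forming bonds stand at 13% of their change in bond order, with a synchronicity of 0.06 at the transition state. Along the path C9-C1 changes before O5-C6. The path runs in two stages through a single transition state, with no minimum between them. The blind forecast that the transition state would be early holds: the saddle point is early.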